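`C[N+:1](=[NH:2])[NH-:6].CC(=O)[C:4]#[CH:5]`

The ring of atoms in which the bonds change has five members, N1, N2, C5, C4 and N6, in the reaction `C[N+:1](=[NH:2])[NH-:6].CC(=O)[C:4]#[CH:5]>>CC(=O)[C:4]1=[CH:5][NH:2][N:1](C)[NH:6]1`. As drawn, from left to right, this step is a 1,3-dipolar cycloaddition of an azimine to an alkyne. Two molecules stand on the left. The azimine `C[N+:1](=[NH:2])[NH-:6]` is an open chain of three nitrogen atoms with N1 at its centre; N1 carries the formal positive charge and a methyl group, N6 carries the formal negative charge and a hydrogen, and N2, which also bears a hydrogen, is double-bonded to N1. The alkyne `[CH:5]#[C:4]C(C)=O` has the triple bond C4-C5, with an acetyl group on C4 and a hydrogen on C5. One neutral molecule stands on the right, the cyclic product `CC(=O)[C:4]1=[CH:5][NH:2][N:1](C)[NH:6]1`, in which three of the ring atoms are nitrogen. Two bonds are new: N2-C5 forms at one end of the alkyne, and N6-C4 forms at the other. N2-N1 drops to a single bond, and C5-C4 drops from a triple to a double bond. No bond breaks as drawn, and the formal charges on N1 and N6 are gone.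

The two reaction energies told here are taken between the separate, relaxed molecules of the two sides, as the product side's energy less the reactant side's; the level is B3LYP-D3(BJ)/def2-SVP in the gas phase, for geometries and harmonic frequencies too; throughout this class two molecules become one. For this step the calculation gives a reaction energy of -57.8 kcal/mol in electronic energy and of -53.8 kcal/mol with zero-point energy: its correction is +4.0 kcal/mol. Every vibration keeps some energy even at absolute zero, its zero-point energy; two molecules end as one, so free motion has turned into further vibrations, and the product side holds more zero-point energy. Class aside, over 22,029 computed steps in which two molecules become one, none larger than 28 non-hydrogen atoms, the middle one of the corrections is +4.5 kcal/mol; four in five stay between +3.4 kcal/mol and +5.6 kcal/mol; where no class is known, add 4.5 kcal/mol to the electronic reaction energy and keep a margin of 1.1 kcal/mol. That margin comes from the classes counted, most of them cycloadditions, and holds less often outside them. Set apart as this class, 413 counted steps show a median correction of +4.1 kcal/mol, with +3.6 kcal/mol to +4.5 kcal/mol for four in five; this step's own correction lies inside that range. On a further step of the class the estimate of the reaction energy with zero-point energy is its electronic reaction energy plus 4.1 kcal/mol, give or take 0.5 kcal/mol, as far as that range reaches from the median; it is the correction's spread that the margin measures: how accurate the reaction energy is at this level is another matter. The coarser rule, worked on this step, gives -53.3 kcal/mol where the calculation has -53.8 kcal/mol: 0.5 kcal/mol apart, inside the coarser rule's margin of 1.1 kcal/mol. By the class's rule the estimate is -57.8 kcal/mol plus 4.1 kcal/mol, or -53.7 kcal/mol: a gap of 0.1 kcal/mol to the computed -53.8 kcal/mol, inside that rule's margin of 0.5 kcal/mol; here the class's rule comes nearer. This step's electronic reaction energy is better taken from ωB97M-V/def2-TZVP, which on the same geometries gives -55.8 kcal/mol.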